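`C/[CH:1]=[CH:9]/[CH2:4][CH2:6]/[CH:3]=[CH:7]/c1ccco1`

Let us draw the ring of six reacting atoms on the board and go round it: C1, C9, C4, C6, C3, C7, and back to C1. In the calculation this ring takes the shape of a chair at the transition state. The starting molecule is `C/[CH:1]=[CH:9]/[CH2:4][CH2:6]/[CH:3]=[CH:7]/c1ccco1`. Reading it from the left, a methyl group sits on C1, C1 is doubly bonded to C9, C9 is joined to the methylene C4, C4 to the methylene C6, C6 to C3, and C3 is doubly bonded to C7, which carries the furan ring. The product is `C[C@@H:1]([CH:9]=[CH2:4])[C@@H:7](c1ccco1)[CH:3]=[CH2:6]`. There C1 and C7 are neighbours, each a stereocentre, each bearing a vinyl group, with the methyl group still on C1 and the furan ring still on C7.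

So we can write the bookkeeping straight from the two drawings. C1-C7 forms. C4-C6 breaks. C9-C4 rises to a double bond and so does C6-C3. C1-C9 drops to a single bond and so does C3-C7. One sigma bond is traded for another, and both double bonds move along by one position.

What do we want to know? How high is the top of the path? Where along the bond changes does the top lie? How far has each of the two sigma bonds come there? And does the path run through in one go?

Two conventions go on the board, and then we walk. For every index we quote, bond orders are Wiberg bond orders in the IAO basis. For every height we quote, energies are given in electronic energy at B3LYP-D3(BJ)/def2-SVP in the gas phase, unless something else is named, and a barrier is counted from the minimum at the reactant end of the path.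

We start at the reactant end and look at the two ends of the chain, C1 and C7, and at the central link between the methylenes: at 4% of the stretch of the path in which the bonds change the electronic energy at B3LYP-D3(BJ)/def2-SVP in the gas phase is 11.2 kcal/mol above the minimum at the reactant end of the path, with C1-C7 at 2.58 Å (bond order 0.05), C4-C6 at 1.66 Å (0.91).

Next we go to the top, keeping our eyes on the same two distances. In the computed profile the transition state comes at 52% of the stretch of the path in which the bonds change, and judged by how far the bond changes have come, the transition state is central. The structure there is worth writing out, for at 52% of the stretch of the path in which the bonds change the electronic energy at B3LYP-D3(BJ)/def2-SVP in the gas phase is 34.2 kcal/mol above the minimum at the reactant end of the path, with C1-C7 at 2.19 Å (bond order 0.41), C4-C6 at 2.28 Å (0.33). On the question of the two sigma bonds, at the transition state, C1-C7 is less advanced than C4-C6. Each bond also has its own midpoint on the path: C4-C6 is half changed at 41% of the stretch of the path in which the bonds change, and C1-C7 is half changed at 57% of that stretch. As for the form of the profile, the path has a single stage.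

Now the height itself. The climb comes out as a barrier of 34.2 kcal/mol in electronic energy above the minimum at the reactant end of the path at B3LYP-D3(BJ)/def2-SVP in the gas phase. On the same geometries, the second method gives a barrier of 40.0 kcal/mol in electronic energy above the minimum at the reactant end of the path at ωB97M-V/def2-TZVP//B3LYP-D3(BJ)/def2-SVP in the gas phase.

What remains is the product side, where we look at how closely C1 and C7 have come and how widely C4 and C6 stand apart: at 96% of the stretch of the path in which the bonds change the electronic energy at B3LYP-D3(BJ)/def2-SVP in the gas phase is 19.1 kcal/mol above the minimum at the reactant end of the path, with C1-C7 at 1.67 Å (bond order 0.87), C4-C6 at 2.69 Å (0.04).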